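How high is the barrier for the ring closure drawn here? The step reads `[Au+:4]<-1(<-[C:2](C)#[C:6]1c1c([NH2:3])c(C(=[O:1])/C=C/c2cc(OC)c3occc3c2OC)ccc1)<-[P:5](C)(C)C>>[Au:4]([C:6]1c2cccc(c2[NH2+:3][C:2]=1C)C(=[O:1])/C=C/c1c(c2c(c(c1)OC)occ2)OC)<-[P:5](C)(C)C`. At the start Au4 carries trimethylphosphine, and the triple bond C6-C2 sits side-on on the same metal. C2 carries a methyl group and C6 an aromatic ring, and that ring bears the amine N3 and a ketone with oxygen O1 on adjacent carbons. What happens here is the attack of an ortho heteroatom on an aryl alkyne bound to gold. As drawn, C2-N3 forms while Au4-C2 breaks, which gives a new ring holding N3, C2, C6 and two aromatic carbons. Both energies and geometries are those of OrbMol v2 (a neural network potential). The system is a singly charged cation, treated without a counterion.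

The forecaster was given the structures, the type of step, the method and a remark on the start, and no number. The forecaster took the trimethylphosphine for a strong, compact donor that made the gold fragment a good but not extreme activator of the alkyne, with Au4 sitting slightly off-centre on the triple bond and slipping toward C6 as N3 attacked C2. It judged that the methyl group helped C2 bear positive charge and favoured attack there, at the price of slight crowding. It rated N3 a weakened nucleophile, its lone pair conjugated into the ring and pulled by the ortho ketone, yet it reasoned that the hydrogen bond to O1 would strengthen greatly as the nitrogen turned ammonium-like, stabilising the developing charge. The endo closure, it argued, strained the approach, for the alkyne had to bend and the lone pair had to twist out of conjugation, and it settled on a moderate barrier. It weighed the new gold-carbon sigma bond and the fused ring against a localized ammonium charge with no proton lost, and counted the hydrogen bond and the electron-rich vinyl gold as compensation, which made the step moderately downhill. It placed the saddle point fairly early to central along the path.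

OrbMol v2 approximates ωB97M-V/def2-TZVPD, and a small network trained at this level on similar steps corrected its electronic energies. Zero-point energy is left out of the electronic energies. Values are gas-phase electronic energy, measured from the starting form. This step has an activation barrier of 15.3 kcal/mol. A single starting conformer stands behind the barrier. On the barrier the forecaster offered 12.0 kcal/mol, which is 3.3 kcal/mol too low. The end lies 13.5 kcal/mol below the start, and the end faces an activation barrier of 28.8 kcal/mol for the way back. The forecast of -9.0 kcal/mol for the end minus the start proved 4.5 kcal/mol too high. At the saddle point C2-N3 is 2.34 Å, after the step 1.50 Å. On C2-N3 at the saddle point the forecaster gave 2.02 Å, which is 0.32 Å too short. Au4-C2 stands at 2.69 Å at the saddle point, against 2.28 Å before the step and 3.06 Å after the step. For Au4-C2 in the transition structure the guess came to 2.60 Å, 0.09 Å too short. At the saddle point Au4-C6 is 2.11 Å; it is 2.32 Å before the step and 2.07 Å after the step. Before the step C6-C2 is 1.23 Å, at the saddle point 1.26 Å, after the step 1.34 Å. The angle Au4-C6-C2 reads 103° in the transition structure, against 73° before the step and 127° after the step. At the saddle point the angle P5-Au4-C6 is 176°, after the step 179°. In the drawn end, N3 keeps H3 and carries the positive charge, and O1 remains on the ketone. At the transition state the contact H3···O1 is 1.9 Å; it is 1.8 Å before the step and 2.2 Å after the step. The contact lengthens, so by this measure the forecaster's guess that the hydrogen bond would strengthen greatly did not hold. The earlier and later steps of the cycle were left out.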